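`O=[C:8]1[C@H:9]2[C@H](Cl)C[C@H:2]([CH:1]=[CH:3]2)[O:6]1`

C9-C8 and C2-O6 are the two bonds that have to break in `O=[C:8]1[C@H:9]2[C@H](Cl)C[C@H:2]([CH:1]=[CH:3]2)[O:6]1>>O=[C:8]=[O:6].Cl[C@@H]1C[CH:2]=[CH:1][CH:3]=[CH:9]1`. As drawn, from left to right, this step is a retro-Diels-Alder loss of carbon dioxide from the bicyclic adduct of a 2-pyrone and an alkene. The starting material is a bridged bicycle with C9 and C2 as its bridgeheads. Three two-atom bridges link them: C8 with O6, the ring alkene C3 and C1, and a saturated pair made up of the chlorine-bearing carbon and a methylene carbon. C8 is a carbonyl carbon bonded to O6, which makes that bridge a cyclic ester. The product side holds two separate molecules. One is carbon dioxide, in which C8 carries its carbonyl oxygen and O6, and O6-C8 rises to a double bond. The other is a six-membered carbon ring with two conjugated double bonds and one chlorine substituent. In that ring, C9-C3 rises to a double bond, C1-C2 rises to a double bond, and C3-C1 drops to a single bond. No pair of atoms that stood apart becomes bonded: each new double bond lies between atoms already joined in the bicycle. C9 carries one hydrogen and has the chlorine-bearing carbon as a neighbour, while C2 carries one hydrogen and has the methylene carbon as a neighbour. All energies are electronic energies in the gas phase; only the level of the energy changes: the geometries are those of B3LYP-D3(BJ)/def2-SVP; by reaction energy is meant the difference between the separate, relaxed molecules of the two sides. This step's reaction energy reads -5.9 kcal/mol at B3LYP-D3(BJ)/def2-SVP and -3.6 kcal/mol at ωB97M-V/def2-TZVP; that is a shift of +2.3 kcal/mol. Over 384 counted steps of this class, the shift has a median of +1.5 kcal/mol, eight of ten from +0.7 kcal/mol to +2.7 kcal/mol; this step, one of those counted, lies inside that span. With a further step of this class in hand, the estimate of the reaction energy at ωB97M-V/def2-TZVP is the value at B3LYP-D3(BJ)/def2-SVP plus 1.5 kcal/mol, allowing 1.2 kcal/mol (how far the span above reaches from its median); the margin tells how well the one level can stand in for the other in this class, not how accurate either is. For this step the rule yields -5.9 kcal/mol plus 1.5 kcal/mol, that is -4.4 kcal/mol; the value computed at ωB97M-V/def2-TZVP is -3.6 kcal/mol, a gap of 0.8 kcal/mol, inside the margin.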